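In the reaction `C[Se@@:4](=[O:2])[C:1](C)(C)[CH2:9]C1CC1>>C[Se:4][OH:2].C[C:1](C)=[CH:9]C1CC1`, the selenium atom Se4 carries a methyl group, the oxygen O2 and the carbon C1. Besides selenium, C1 bears two methyl groups, and its neighbour C9 bears a cyclopropyl ring and the hydrogen H9. As drawn, from left to right, this step is a selenoxide syn elimination. As drawn, the H9-O2 bond forms, the H9-C9 bond breaks and the C1-Se4 bond breaks, all in the same step, while C9-C1 rises to a double bond and Se4-O2 drops to a single bond.

The forecaster reasoned that O2 would be strongly basic and would pull H9 readily. It argued that the C1-Se4 bond on the quaternary carbon C1 would already be long. The cyclopropyl ring should lend a little stabilization to the developing double bond, and the trisubstituted alkene should be well stabilized by its alkyl groups. The forecaster concluded that the step would be easy. For the overall balance, the forecaster reasoned that the weak C1-Se4 bond and the H9-C9 bond would be traded for a strong H9-O2 bond and a new pi bond. It expected the step to be clearly downhill on electronic energy alone.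

What follows is electronic energy at ωB97M-V/def2-TZVP on geometries from B3LYP-D3(BJ)/def2-SVP in the gas phase, with each barrier counted from the reactant at its lowest located minimum, wherever nothing else is named. The calculation gives this step a barrier that comes to 26.2 kcal/mol in electronic energy above the reactant at its lowest located minimum at ωB97M-V/def2-TZVP//B3LYP-D3(BJ)/def2-SVP in the gas phase. The blind forecast of 17.0 kcal/mol for the barrier in electronic energy above the reactant at its lowest located minimum at ωB97M-V/def2-TZVP//B3LYP-D3(BJ)/def2-SVP in the gas phase came out 9.2 kcal/mol too low.

With zero-point energy, the step has a barrier that comes to 22.8 kcal/mol in electronic energy with zero-point energy above the reactant at its lowest located minimum at ωB97M-V/def2-TZVP//B3LYP-D3(BJ)/def2-SVP in the gas phase. Enthalpy brings a barrier that comes to 22.7 kcal/mol in enthalpy above the reactant at its lowest located minimum at ωB97M-V/def2-TZVP//B3LYP-D3(BJ)/def2-SVP in the gas phase. Free energy brings a barrier that comes to 22.5 kcal/mol in free energy (harmonic, 1 atm) above the reactant at its lowest located minimum at ωB97M-V/def2-TZVP//B3LYP-D3(BJ)/def2-SVP in the gas phase. The treatment of low modes after Grimme gives each vibration an entropy between that of a harmonic oscillator and that of a free rotor, closer to the rotor the softer the vibration, while zero-point energy and enthalpy stay harmonic. That treatment yields a barrier that comes to 22.7 kcal/mol in free energy (low modes after Grimme, 1 atm) above the reactant at its lowest located minimum at ωB97M-V/def2-TZVP//B3LYP-D3(BJ)/def2-SVP in the gas phase. The other standard state yields a barrier that comes to 22.5 kcal/mol in free energy (harmonic, 1 M) above the reactant at its lowest located minimum at ωB97M-V/def2-TZVP//B3LYP-D3(BJ)/def2-SVP in the gas phase, and with the treatment of low modes a barrier that comes to 22.7 kcal/mol in free energy (low modes after Grimme, 1 M) above the reactant at its lowest located minimum at ωB97M-V/def2-TZVP//B3LYP-D3(BJ)/def2-SVP in the gas phase.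

The same geometries serve for the other levels: with the saddle point and the minima on both sides kept as optimised at B3LYP-D3(BJ)/def2-SVP, the barrier in electronic energy above the reactant at its lowest located minimum in the gas phase comes to 16.8 kcal/mol at B3LYP-D3(BJ)/def2-SVP, 26.0 kcal/mol at M06-2X/def2-TZVP, 25.9 kcal/mol at ωB97X-D/def2-TZVP and 26.2 kcal/mol at ωB97M-V/def2-TZVP. Going from B3LYP-D3(BJ)/def2-SVP to M06-2X/def2-TZVP//B3LYP-D3(BJ)/def2-SVP, in electronic energy in the gas phase, raises the barrier, counted from the reactant at its lowest located minimum, by 9.2 kcal/mol, and going from B3LYP-D3(BJ)/def2-SVP to ωB97X-D/def2-TZVP//B3LYP-D3(BJ)/def2-SVP, in electronic energy in the gas phase, raises the barrier, counted from the reactant at its lowest located minimum, by 9.1 kcal/mol.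

For acetonitrile, at B3LYP-D3(BJ)/def2-SVP, in electronic energy, a conductor-like polarizable continuum model of acetonitrile in place of the gas phase raises the barrier, counted from the reactant at its lowest located minimum, by 2.5 kcal/mol, and at B3LYP-D3(BJ)/def2-SVP, in electronic energy, the SMD (solvation model based on density) continuum model of acetonitrile in place of the gas phase raises the barrier, counted from the reactant at its lowest located minimum, by 2.0 kcal/mol. For toluene, at B3LYP-D3(BJ)/def2-SVP, in electronic energy, a conductor-like polarizable continuum model of toluene in place of the gas phase raises the barrier, counted from the reactant at its lowest located minimum, by 1.4 kcal/mol, and at B3LYP-D3(BJ)/def2-SVP, in electronic energy, the SMD (solvation model based on density) continuum model of toluene in place of the gas phase moves the barrier, counted from the reactant at its lowest located minimum, by 0.8 kcal/mol: the two values count as about the same.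

The path ends with a reaction energy of -5.3 kcal/mol in electronic energy between the minima at the two ends of the path at ωB97M-V/def2-TZVP//B3LYP-D3(BJ)/def2-SVP in the gas phase. The step also has a reaction energy of -8.7 kcal/mol in electronic energy between the minima at the two ends of the path at B3LYP-D3(BJ)/def2-SVP in the gas phase. The products show a reaction energy of 1.9 kcal/mol in electronic energy between the separate, relaxed molecules of the two sides at ωB97M-V/def2-TZVP//B3LYP-D3(BJ)/def2-SVP in the gas phase. The blind forecast of -12.0 kcal/mol for the reaction energy in electronic energy between the separate, relaxed molecules of the two sides at ωB97M-V/def2-TZVP//B3LYP-D3(BJ)/def2-SVP in the gas phase came out 13.9 kcal/mol too low.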